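Start with the drawing, and ask what sits on the four reacting atoms: `CO[CH:1]=[C:4]=O.C1C[CH:2]=[CH:9]O1>>CO[C@H:1]1[C:4](=O)[C@@H:2]2CCO[C@H:9]12`. The step drawn here, read from left to right, is a [2+2] cycloaddition of a ketene with an alkene to a cyclobutanone. Take the left-hand molecule first. C1 carries a methoxy group and one hydrogen, and a double bond joins it to C4, which carries the carbonyl oxygen and no hydrogen. And the partner? It is a five-membered ring with one oxygen in it, and its double bond runs between C2 and C9. C9 is bonded to the ring oxygen and carries one hydrogen; C2 carries one hydrogen and is bonded to a ring methylene group. Which bonds change? C1-C9 forms, and C4-C2 forms. C1-C4 drops to a single bond, and C2-C9 drops to a single bond. What is new in the product? A four-membered ring of C1, C4, C2 and C9 shares C2-C9 with the five-membered ring; C4 is now a ketone carbon bonded to C1 and C2, and C1, C2 and C9 are saturated carbons with one hydrogen each. Counted from the separated molecules: electronic energies, gas phase, geometries from B3LYP-D3(BJ)/def2-SVP throughout. From B3LYP/def2-SVP to B3LYP-D3(BJ)/def2-SVP this step's barrier goes from 8.6 kcal/mol to 2.3 kcal/mol: by -6.3 kcal/mol. That move has a median of -6.1 kcal/mol in its class (80 steps computed alike) and runs from -7.0 kcal/mol to -5.1 kcal/mol in eight of ten: this step lies inside that span. For a next step of this class computed alike, add the class's median to its barrier at B3LYP/def2-SVP and allow 1.0 kcal/mol either way for the barrier at B3LYP-D3(BJ)/def2-SVP: eight of ten or more of the counted steps lay inside. Taken as it is, this step's barrier at B3LYP/def2-SVP misses the one at B3LYP-D3(BJ)/def2-SVP by 6.3 kcal/mol; counting the median in, the sum is 2.5 kcal/mol, the distance 0.2 kcal/mol: within the allowance. This step belongs to the 80 steps counted.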